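Where along its path does the saddle point of the step `[BH3-:8][NH3+:3].C[C:6](c1ccoc1)=[O:9]>>[BH2:8][NH2:3].C[C@H:6](c1ccoc1)[OH:9]` lie, and where does that place the step among the others of its class?

Two bonds have to be made, H3-O9 and H8-C6, and two have to be broken, H3-N3 and B8-H8. The molecule that gives up both hydrogens is ammonia borane, `[BH3-:8][NH3+:3]`, in which boron B8 and nitrogen N3 are joined to each other and each carries three hydrogens, with a formal minus charge on B8 and a formal plus charge on N3. The molecule that takes them up is the ketone `C[C:6](=[O:9])c1ccoc1`, whose carbonyl group joins carbon C6 to oxygen O9. As drawn, from left to right, this step is a transfer of two hydrogens from an amine borane to a carbonyl group.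

Now the atoms one by one. H8 starts on boron B8 and ends on carbon C6, while H3 starts on nitrogen N3 and ends on oxygen O9. The hydrogen from boron therefore goes to the carbon of the carbonyl group, and the hydrogen from nitrogen goes to its oxygen. C6-O9 drops to a single bond, and the ketone has become the alcohol `C[C@@H](O)c1ccoc1`. Beside H8, the boron B8 bears two further hydrogens, and beside H3, the nitrogen N3 bears two further hydrogens, so each of these reacting atoms has only hydrogens and its partner in B8-N3 as neighbours. That link is drawn as a single line on both sides of the arrow, and the product `BN` is drawn with no formal charges.

On the other side, C6 bears a methyl group and a furan ring, and O9 bears nothing beyond C6 until H3 arrives. The furan ring has five members, four carbons and one oxygen. It is attached through a ring carbon that is separated from the ring oxygen by one further ring carbon. In the alcohol, C6 carries four different groups: the methyl group, the furan ring, the former H8 and the hydroxyl group that holds O9 and H3. The methyl group and the furan ring pass through the step with their own bonds unchanged. What remains to be asked is how far the four bonds named at the start have come at the saddle point.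

At B3LYP-D3(BJ)/def2-SVP in the gas phase: electronic energies, counted from the complex of the two partners; a bond's progress is the share made of its change in Wiberg bond order between the path's two ends. 16.9 kcal/mol up to the saddle point, -8.8 kcal/mol from end to end of the path. The saddle point has H3-O9 at 1.29 Å (bond order 0.35), H8-C6 at 1.42 Å (bond order 0.40), H3-N3 at 1.19 Å (bond order 0.54) and B8-H8 at 1.36 Å (bond order 0.53). On the mean the four forming and breaking bonds have come 40% of their way at the saddle point; the 97 steps of its class computed alike show a median of 38%, eight of ten between 35% and 41%: this step lies at the upper edge of that span, within a point of its end. Halved at the median of their reaction energies, -15.3 kcal/mol, these steps show a median of 38% at the saddle points of the more downhill half and of 39% in the other half: within a point of each other: in this class the two halves do not part; this step is of the less downhill half. Beside two other classes computed alike, from the most downhill on, each with its median reaction energy and the median of how far the bonds have come at its saddle points: 274 steps of the kind a retro-Diels-Alder loss of dinitrogen from a 3,6-dihydropyridazine to a diene: -31.5 kcal/mol, 38%; this step's own class, 97 steps: -15.3 kcal/mol, 38%; 158 steps of the kind a loss of carbon monoxide from a furan-2,3-dione to an alpha-oxoketene: +18.8 kcal/mol, 69%. On a next step of this step's class allow for 3 points to either side of the class's median: eight of ten or more of its steps lie within that.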